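What did the forecaster have in hand, and what was missing? It had the two drawn structures, the list of bonds that change, and the method to be used. It had no length, no energy and no bond order of the saddle point.

The reactant is `Brc1ccc([C@H:5]2C[CH:2]=[CH:9][CH:8]=[CH:1]2)cc1`, the product `Brc1ccc([C:5]2=[CH:1][CH:8]=[CH:9][CH2:2]C2)cc1`. H5 starts on C5, the ring carbon that carries the bromophenyl group. H5-C5 breaks and H5-C2 forms. The drawing also moves the double bonds: C5-C1 rises to a double bond and C1-C8 drops to a single bond; C8-C9 rises to a double bond and C9-C2 drops to a single bond.

From these structures the forecaster reasoned that the hydrogen would pass from one carbon to the other without an intermediate. It expected a costly step, since it judged the carbon-hydrogen bond to be strong and thought that the ring would keep the two carbons at a fixed separation. The forecaster argued that the aryl group on C5 should stabilise the character building up on that carbon, and that this should bring the barrier under that of the bare ring. The forecaster thought that the aryl ring would become conjugated with the diene in the product, so that the reaction should release energy. It inferred that the partial bond to C5 should be the shorter of the two. Its guess for the position of the transition state was central.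

What has to be known before anything else is whether there is a single saddle point between the two minima. In the calculation the path runs in one stage, and the saddle point has a single imaginary frequency of 1480i cm-1.

How long is the new bond there? The optimised structure has an H5-C2 distance of 1.55 Å at the transition state, against an H5-C2 distance of 1.11 Å at the product end of the path. On this length, the blind forecast of 1.50 Å for H5-C2 at the transition state is 0.05 Å shorter than the calculated value and counts as a hit.

And the old bond? It starts from an H5-C5 distance of 1.11 Å at the reactant end of the path, and the saddle point shows an H5-C5 distance of 1.51 Å at the transition state. The forecast of 1.42 Å for H5-C5 is 0.09 Å shorter than the calculated value and counts as a hit.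

Lengths alone do not say how much bonding remains, and that question needs a definition: charges are IAO charges and bond orders are Wiberg bond orders in the IAO basis, at B3LYP-D3(BJ)/def2-SVP. The hydrogen is bound through H5-C2 with a bond order of 0.41 at the transition state and H5-C5 with a bond order of 0.44. Counted as progress, H5-C2 has made 44% of its change in bond order, and H5-C5 has made 52% of its change in bond order. In the carbon chain the computed structure has C5-C1 with a bond order of 1.31, C1-C8 with a bond order of 1.49 and C8-C9 with a bond order of 1.41. For the pair of bonds to hydrogen, the two forming and breaking bonds have made 48% of their change in bond order on average. As to where the saddle point lies, the blind forecast that the transition state would be central holds: this is a central transition state.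

Which energy is meant, and from which zero? The convention comes before the number: what follows is electronic energy at ωB97X-D/def2-SVP on geometries from B3LYP-D3(BJ)/def2-SVP in the gas phase wherever nothing else is named, with each barrier counted from the minimum at the reactant end of the path. The two ends of the path are separated by a reaction energy of -4.3 kcal/mol in electronic energy between the minima at the two ends of the path at ωB97X-D/def2-SVP//B3LYP-D3(BJ)/def2-SVP in the gas phase. How high is the climb? The hydrogen transfer has a barrier in electronic energy above the minimum at the reactant end of the path at ωB97X-D/def2-SVP//B3LYP-D3(BJ)/def2-SVP in the gas phase that comes to 40.9 kcal/mol. Concerning that height, the blind forecast of 36.0 kcal/mol for the barrier in electronic energy above the minimum at the reactant end of the path at ωB97X-D/def2-SVP//B3LYP-D3(BJ)/def2-SVP in the gas phase lies 4.9 kcal/mol under the calculated value.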